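`O=[C:9]=[CH:3]Cl.CCC[CH:1]=[O:6]>>CCC[C@@H:1]1[C@@H:3](Cl)[C:9](=O)[O:6]1`

`O=[C:9]=[CH:3]F.CCC[CH:1]=[O:6]>>CCC[C@H:1]1[C@H:3](F)[C:9](=O)[O:6]1`

Read from left to right, both reactions drawn here are of one class: each is a [2+2] cycloaddition of a ketene with a carbonyl compound to a beta-lactone.

Same in the chloro member and the fluoro member: the aldehyde partner, butanal, a propyl chain ending in the carbonyl carbon C1 with its oxygen O6. Same on the other side too: a ketene, with C3 double-bonded to the central carbon C9, and C9 double-bonded to an unlabelled terminal oxygen. In both members two bonds form: C3-C1 and C9-O6. C3-C9 drops to a single bond, and so does C1-O6. The one group that is changed is the halogen on C3: chlorine in the chloro member, fluorine in the fluoro member. It sits directly on a reacting atom, one that takes on a new bond, and C3 keeps its hydrogen. Each product is a four-membered ring of three carbons and one oxygen. Its atoms run C1, C3, C9, O6, with the propyl chain on C1, the halogen on C3 and the terminal oxygen as a carbonyl oxygen on C9.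

Either member's barrier starts from the separated molecules; two barriers that lie 1.0 kcal/mol or less apart count as too close to call; the numbers compared are electronic energies in the gas phase; one set of geometries, from B3LYP-D3(BJ)/def2-SVP, serves both levels.

The chloro member's barrier stands at 12.9 kcal/mol and the fluoro member's at 8.3 kcal/mol at B3LYP-D3(BJ)/def2-SVP, a gap of 4.6 kcal/mol with the fluoro member as the lower.

The chloro member comes to a barrier of 14.8 kcal/mol at B3LYP-D3(BJ)/def2-TZVP, the fluoro member to one of 9.8 kcal/mol; the gap is 5.0 kcal/mol, and the lower barrier is the fluoro member's.

With the change of level the chloro member's barrier moves by +1.9 kcal/mol and the fluoro member's by +1.5 kcal/mol; with its sign, as the fluoro member's barrier less the chloro member's, the gap reads -4.6 kcal/mol and then -5.0 kcal/mol: a move of 0.4 kcal/mol.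

With 461 pairs of 357 reactions of this class counted, barriers move by 2.8 kcal/mol in the median, gaps by 0.4 kcal/mol, each taken without its sign; in eight of ten pairs the gap moves by 0.8 kcal/mol at most; the order that is called at B3LYP-D3(BJ)/def2-SVP, in 338 pairs, stands at B3LYP-D3(BJ)/def2-TZVP in 323, is turned round in none and is too close to call in 15; this pair is one of those counted.

As for a further pair of this class, the gap at B3LYP-D3(BJ)/def2-TZVP is estimated as the gap at B3LYP-D3(BJ)/def2-SVP, plus or minus 0.8 kcal/mol in eight cases of ten; a single barrier is another matter: its median move, 2.8 kcal/mol, is at least twice the gap's, 0.4 kcal/mol; how true either level is lies outside these numbers.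

This pair's gap moves by 0.4 kcal/mol, within the 0.8 kcal/mol that eight of ten keep; the order of the two holds, with the fluoro member the lower at B3LYP-D3(BJ)/def2-SVP as at B3LYP-D3(BJ)/def2-TZVP.

How often such an estimate holds was counted on some computed cases of the class; for further cases it may hold less often.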